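Problem. Given the step `N1[C@@H:9]2[CH:4]=[CH:8][CH2:6][C@H:1]12>>N1[CH:9]=[CH:4][CH:8]=[CH:6][CH2:1]1`, how high is the barrier above the reactant, and how long are C1-H6, C6-H6 and C9-C1 at the transition state? The convention for the answer is as follows. Bond orders (Wiberg, IAO basis) and IAO charges are ours, at B3LYP-D3(BJ)/def2-SVP on the geometries of the data set of Grambow, Pattanaik and Green, as is any energy named at that level. The saddle point and the energies at ωB97X-D3/def2-TZVP are that set's own: electronic energies in the gas phase, each side as the set optimised it. The set checked that the motion of the imaginary mode fits the bonds that change, and it reports no path followed down from the saddle point.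

Solution. What has to be known at the outset is which bonds change. In the reactant `[CH:8]1=[CH:4][C@H:9]2N[C@H:1]2[CH2:6]1` a three-membered ring holding the nitrogen shares the edge C9-C1 with a five-membered carbon ring. The product `[CH:8]1=[CH:6][CH2:1]N[CH:9]=[CH:4]1` is a single six-membered ring. C9-C1 breaks, C6-H6 breaks and C1-H6 forms. C6-C8 rises to a double bond, C8-C4 drops to a single bond, and C4-C9 rises to a double bond. The reacting atoms H6, C6, C8, C4, C9 and C1 close a ring of six at the transition state.

How high should the climb be? The forecaster reasoned that a hydrogen transfer through a cyclic array locked inside a bicyclic frame carries an intrinsic cost. It reasoned that opening the small ring and help from the nitrogen lone pair would trim that cost. The calculation gives a barrier of 60.7 kcal/mol above the reactant. On the barrier: the blind forecast of 36.0 kcal/mol for the barrier lies 24.7 kcal/mol under the calculated value.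

What lies on the other side of the saddle point? The calculation gives a reaction energy that comes to -13.0 kcal/mol. The way back meets a reverse barrier of 73.7 kcal/mol above the product.

Where does the hydrogen sit? The forecaster expected energy to be released, and it reasoned that the transition state should therefore come early for the hydrogen transfer. H6 was expected to be stretched away from C6 but closer to it than to C1. The calculation places C6-H6 at 1.22 Å at the transition state and C1-H6 at 1.45 Å. On the breaking bond to hydrogen: the forecast of 1.29 Å for C6-H6 is 0.07 Å longer than the calculated value and counts as a hit. On the forming bond to hydrogen: the forecast of 1.50 Å for C1-H6 is 0.05 Å longer than the calculated value and counts as a hit.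

How far has the shared ring edge opened? The calculation gives C9-C1 at 1.49 Å in the reactant, and then C9-C1 at 2.12 Å at the transition state. On the bond orders: C9-C1 has made 66% of its change in bond order, and C6-H6 has made 38% of its change in bond order.

The answer: a barrier of 60.7 kcal/mol above the reactant at ωB97X-D3/def2-TZVP; C1-H6 at 1.45 Å and C6-H6 at 1.22 Å and C9-C1 at 2.12 Å at the transition state.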